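The bonds to make in `[cH:4]1[cH:5][n:11][n:1][cH:7][n:6]1.CC(=O)N[CH:3]=[CH2:10]>>CC(=O)N[C@H:3]1[C@@H:7]2[N:1]=[N:11][C@@H:5]([CH:4]=[N:6]2)[CH2:10]1` are C5-C10 and C7-C3. I commit to that pair. No bond breaks outright. The six-membered ring of `[cH:4]1[cH:5][n:11][n:1][cH:7][n:6]1` runs C4, C5, N11, N1, C7, N6. In `[CH2:10]=[CH:3]NC(C)=O`, the amide nitrogen sits on C3, and C10 is the methylene end. C10-C3 drops to a single bond. N11-N1 rises to a double bond. C4-N6 rises to a double bond. C5-N11, N1-C7, C4-C5 and C7-N6 each drop to a single bond. The step drawn here, read from left to right, is a Diels-Alder reaction of an azine with an alkene.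

Now my questions. How high is the saddle point? What becomes of that height when I change the kind of energy? What becomes of it when I change the level? Where does the step end?

I fix my convention now: what follows is electronic energy at ωB97M-V/def2-TZVP on geometries from B3LYP-D3(BJ)/def2-SVP in the gas phase wherever nothing else is named, with each barrier counted from the separated molecules. On that footing the step has a barrier of 20.8 kcal/mol in electronic energy above the separated molecules at ωB97M-V/def2-TZVP//B3LYP-D3(BJ)/def2-SVP in the gas phase.

I go through the kinds of energy, one at a time. Zero-point energy comes in, and I read a barrier of 22.3 kcal/mol in electronic energy with zero-point energy above the separated molecules at ωB97M-V/def2-TZVP//B3LYP-D3(BJ)/def2-SVP in the gas phase. Enthalpy is my next stop, with a barrier of 21.4 kcal/mol in enthalpy above the separated molecules at ωB97M-V/def2-TZVP//B3LYP-D3(BJ)/def2-SVP in the gas phase. Now free energy, where I start from a barrier of 35.8 kcal/mol in free energy (harmonic, 1 atm) above the separated molecules at ωB97M-V/def2-TZVP//B3LYP-D3(BJ)/def2-SVP in the gas phase. I change the treatment of the low modes and get a barrier of 36.1 kcal/mol in free energy (low modes after Grimme, 1 atm) above the separated molecules at ωB97M-V/def2-TZVP//B3LYP-D3(BJ)/def2-SVP in the gas phase.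

The standard state remains. For a dissolved species, the standard state is a fixed reference concentration of that species, and it takes the place of a fixed gas pressure. I apply it and read a barrier of 34.0 kcal/mol in free energy (harmonic, 1 M) above the separated molecules at ωB97M-V/def2-TZVP//B3LYP-D3(BJ)/def2-SVP in the gas phase. With the low modes treated as before, I arrive at a barrier of 34.3 kcal/mol in free energy (low modes after Grimme, 1 M) above the separated molecules at ωB97M-V/def2-TZVP//B3LYP-D3(BJ)/def2-SVP in the gas phase.

Now I keep the geometries and change the level. Side by side, the barrier in electronic energy above the separated molecules in the gas phase, always with the saddle point and the minima on both sides as optimised at B3LYP-D3(BJ)/def2-SVP, comes to 16.4 kcal/mol at B3LYP-D3(BJ)/def2-SVP, 16.4 kcal/mol at M06-2X/6-31G(d), 15.6 kcal/mol at PBE0-D3(BJ)/def2-TZVP, 20.4 kcal/mol at ωB97X-D/6-311+G(d,p) and 20.8 kcal/mol at ωB97M-V/def2-TZVP. I take each shift in turn. First, in electronic energy in the gas phase, the change from B3LYP-D3(BJ)/def2-SVP to M06-2X/6-31G(d)//B3LYP-D3(BJ)/def2-SVP moves the barrier, counted from the separated molecules, by 0.0 kcal/mol, which counts as about the same. Second, in electronic energy in the gas phase, the change from B3LYP-D3(BJ)/def2-SVP to PBE0-D3(BJ)/def2-TZVP//B3LYP-D3(BJ)/def2-SVP moves the barrier, counted from the separated molecules, by 0.9 kcal/mol, which counts as about the same. Third, in electronic energy in the gas phase, the change from B3LYP-D3(BJ)/def2-SVP to ωB97X-D/6-311+G(d,p)//B3LYP-D3(BJ)/def2-SVP raises the barrier, counted from the separated molecules, by 4.0 kcal/mol.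

That leaves the end of the step. The path shows a reaction energy in electronic energy between the minima at the two ends of the path at B3LYP-D3(BJ)/def2-SVP in the gas phase that comes to -3.9 kcal/mol. The step has a reaction energy in electronic energy between the minima at the two ends of the path at ωB97M-V/def2-TZVP//B3LYP-D3(BJ)/def2-SVP in the gas phase that comes to -10.5 kcal/mol.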